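The reactant side holds one molecule, an ylide drawn with a cationic nitrogen at its centre; that nitrogen carries a double-bonded methylene end, a carbanionic carbon bearing a methyl group, and the carbon of an imine group.

`[H]/N=[CH:5]\[N+:2](=[CH2:7])[CH-:1]C>>[H]/N=[CH:5]\[CH:1](C)[N:2]=[CH2:7]`

In the drawing the imine carbon leaves the nitrogen for the neighbouring carbanionic carbon: C1-C5 forms and C5-N2 breaks.

In the order reactant end of the path, transition state, product end, the bonds that change have these Wiberg orders (IAO basis, at B3LYP-D3(BJ)/def2-SVP): C1-C5 0.01, 0.46, 0.97; C5-N2 0.95, 0.73, 0.01; C1-N2 1.38, 1.10, 1.00; C7-N2 1.30, 1.56, 1.99.

C5 is the migrating imine carbon, held between the carbanionic carbon C1 and the central nitrogen N2, and of the bonds that form or break, C1-C5, which forms, has come furthest at the transition state, 47% of its change in bond order, and C5-N2, which breaks, least, 24%.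

Over the bonds that form or break (C1-C5 and C5-N2), and not over those that only change their order, the synchronicity at the transition state comes to 0.68; at 1 all of them would have gone through the same share of their change in bond order.

The IAO charges on the labelled atoms, at B3LYP-D3(BJ)/def2-SVP, in e, again at the reactant end of the path, the transition state and the product end: C1 -0.17, -0.08, -0.02; C5 0.13, 0.12, 0.04; N2 0.02, -0.08, -0.25; C7 -0.41, -0.23, -0.10.

N2 is the nitrogen drawn with the positive formal charge in the ylide and drawn neutral in the product imine, and among the labelled atoms N2 has become more negative by 0.10 e on the way to the transition state, more than any other.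

C7 is the methylene carbon, double-bonded to the nitrogen on both sides of the drawing and standing outside the three-membered ring of the transition state; the largest shift toward positive charge among the labelled atoms on the way to the transition state is C7's: 0.18 e.

The Wiberg orders of an atom's own changing bonds, summed at the reactant end of the path, then at the transition state, then at the product end: N2 (C5-N2, C1-N2 and C7-N2): 3.63, 3.39, 3.00, with a value at the transition state that is neither its lowest nor its highest by as much as 0.10.

For the migration of the imine group from nitrogen to carbon the calculation gives a 25.9 kcal/mol barrier in electronic energy above the minimum at the reactant end of the path at ωB97M-V/def2-TZVP//B3LYP-D3(BJ)/def2-SVP in the gas phase.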